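We stand at the reactant end of the path, with every bond as the left side of the board has it, and we write the whole step out: `CC(=O)N1[CH2:3][CH:7]=[C:4](c2ccc(Br)cc2)[CH2:8]1>>CC(=O)n1[cH:3][cH:7][c:4](-c2ccc(Br)cc2)[cH:8]1.[H][H]`. As drawn, from left to right, this step is a loss of dihydrogen from a five-membered ring (a 1,4-elimination across the ring).

Let us read the left side slowly. The ring has five members: the nitrogen, C3, C7, C4 and C8. The nitrogen carries the acetyl group, C4 carries the bromophenyl group, and a double bond joins C7 to C4. C3 and C8 each hold two hydrogens, and among them we have named H3 on C3 and H8 on C8. These two carbons are both bonded to the nitrogen; they are linked to each other through that nitrogen on one side and through C7 and C4 on the other. So H3 and H8 begin on two different carbons, and they share no bond.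

Now the right side. The ring is still there, with the acetyl group on its nitrogen and the bromophenyl group on C4, and every other ring carbon holds one hydrogen. Beside it stands a molecule of dihydrogen. Two bonds must break, H3-C3 and C8-H8, and one must form, H3-H8.

We fix our terms for the walk along the path. Unless something else is named, an energy here is an electronic energy at B3LYP-D3(BJ)/def2-SVP in the gas phase and a barrier is counted from the minimum at the reactant end of the path. By bond order is meant the Wiberg bond order in the IAO basis.

The atoms to watch are H3 and H8, along with C3 and C8 that hold them. At 27% of the stretch of the path in which the bonds change, the electronic energy at B3LYP-D3(BJ)/def2-SVP in the gas phase is 54.8 kcal/mol above the minimum at the reactant end of the path, with H3-H8 at 1.25 Å (bond order 0.24), H3-C3 at 1.42 Å (0.63), C8-H8 at 1.41 Å (0.64).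

Where does the transition state lie? The transition state lies at 37% of the stretch of the path in which the bonds change. How high does it stand? The saddle point carries a barrier of 58.0 kcal/mol in electronic energy above the minimum at the reactant end of the path at B3LYP-D3(BJ)/def2-SVP in the gas phase. Beside it stands a barrier of 60.5 kcal/mol in electronic energy above the minimum at the reactant end of the path at ωB97M-V/def2-TZVP//B3LYP-D3(BJ)/def2-SVP in the gas phase.

How far have the bond changes come at that point? Judged by how far the bond changes have come at the transition state, 46% on average (under 40% early, over 60% late), the transition state is central; the per cent of the stretch says where it lies on the way, which is another measure. Of the two bonds that break, which has come further there? At the transition state, H3-C3 and C8-H8 are about equally far along.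

Do H3-C3 and C8-H8 change together or one after the other? Along the path H3-C3 and C8-H8 change together. And H3-C3 beside the new bond, H3-H8? Along the path H3-C3 and H3-H8 change together. The path has a single stage.

We pass the saddle point and look at H3, H8, C3 and C8 once more. At 99% of the stretch of the path in which the bonds change, the electronic energy at B3LYP-D3(BJ)/def2-SVP in the gas phase is 28.1 kcal/mol above the minimum at the reactant end of the path, with H3-H8 at 0.77 Å (bond order 0.93), H3-C3 at 2.13 Å (0.04), C8-H8 at 2.12 Å (0.05). From the point at 99% of that stretch the energy has 13.2 kcal/mol yet to fall to the minimum at the product end of the path. Last comes a reaction energy that comes to 14.9 kcal/mol in electronic energy between the minima at the two ends of the path at B3LYP-D3(BJ)/def2-SVP in the gas phase.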